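Bonds to make and break, reading `O=[S@@:9]1[CH2:8][CH:1]=[CH:2][C@H:3](c2ccncc2)[O:4]1>>O=[S:9]=[O:4].c1cc(/[CH:3]=[CH:2]\[CH:1]=[CH2:8])ccn1`: C8-S9 and C3-O4 break, and no new connection between atoms is made. On the left stands the sultine `O=[S@@]1CC=C[C@H](c2ccncc2)O1`; on the right stand sulfur dioxide `O=S=O` and the diene `C=C/C=C\c1ccncc1`. The step drawn here, read from left to right, is a retro-hetero-Diels-Alder loss of sulfur dioxide from a sultine to a diene.

Walking round the reactant, for later me: S9 is bonded to C8 and O4 and carries one further oxygen outside the ring, doubly bonded. C8 is a methylene, with two hydrogens and no other group on it, and it is bonded on to C1. C1 and C2 are the alkene carbons, joined by the ring's one carbon-carbon double bond, each with one hydrogen. C2 is bonded to C3. C3 holds one hydrogen, O4 and a pyridine ring, attached through the ring carbon opposite the pyridine nitrogen. O4 is bonded back to S9. That makes a ring of six atoms in the reactant, with sulfur and oxygen as neighbours. S9 and C3 are both drawn as stereocentres.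

Now the changes, one bond at a time. C8-S9 breaks, and that frees the methylene end from sulfur. C3-O4 breaks, and that frees the carbon bearing the pyridine ring from oxygen. C8-C1 rises to a double bond. C2-C3 rises to a double bond. C1-C2 drops to a single bond. O4-S9 rises to a double bond, and with the outer oxygen on S9 that gives sulfur dioxide: S9 with its two oxygens.

The pyridine ring stays on C3, and C3 becomes one terminus of the diene. C8 becomes the other terminus, a bare methylene end. The two ends of the diene therefore differ as drawn: one carries the pyridine ring and one hydrogen, the other carries two hydrogens.

At the saddle point the reacting atoms form a ring of six atoms, and the shape is exo.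

How far a bond has come means the share that it has made of its change in Wiberg bond order between the path's two ends; energies are electronic, at B3LYP-D3(BJ)/def2-SVP, in the gas phase, counted from the minimum at the reactant end of the path. This step's barrier is 18.9 kcal/mol and its reaction energy +6.0 kcal/mol. At the saddle point C8-S9 measures 2.28 Å (bond order 0.43) and C3-O4 measures 1.98 Å (bond order 0.38). There the two breaking bonds have come 55% of their way on the mean; in its class, 276 steps computed alike, the median is 55% and eight of ten lie between 53% and 57%: this step lies inside that span. Halved at the median of their reaction energies, +7.3 kcal/mol, these steps show a median of 54% at the saddle points of the less uphill half and of 56% in the other half: in this class the bonds have come less far at the saddle points of the less uphill steps; this step is of the less uphill half. Beside two other classes computed alike, from the most downhill on, each with its median reaction energy and the median of how far the bonds have come at its saddle points: a [4+2] cycloaddition of an alpha-oxoketene with an alkyne to a 4H-pyran-4-one, 292 steps: -58.4 kcal/mol, 24%; a rearrangement of an isocyanide to a nitrile, 195 steps: -19.3 kcal/mol, 61%; this step's class, 276 steps: +7.3 kcal/mol, 55%. In this step's class the bonds have come within 2 points of the class's median in eight of ten or more of the steps: so much to allow for on a next step of the class; less far the less uphill that next step is.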